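Student: What actually changes between the two ends of this step, atom by atom?

Tutor: Start with what sits on the reacting atoms in `CC(C)C[C:1](=[CH2:6])[CH-:5][N+:4]#[C:3]C>>CC(C)C[C:1]1=[CH:5][N:4]=[C:3](C)[CH2:6]1`. C3 carries a methyl group, C6 is a methylene end with two hydrogens, C5 has one hydrogen, and C1 bears an isobutyl group. As drawn, from left to right, this step is a 1,5-electrocyclisation of a C-vinyl nitrile ylide. The reactant, `[CH2:6]=[C:1]([CH-:5][N+:4]#[C:3]C)CC(C)C`, is an open chain. Its C3 is triple-bonded to N4, which bears a positive formal charge; C5, the neighbour of N4, bears a negative formal charge and is singly bonded to C1, and C1 is double-bonded to C6. The product, `C[C:3]1=[N:4][CH:5]=[C:1](CC(C)C)[CH2:6]1`, is a neutral five-membered ring of four carbons and one nitrogen, running C1, C5, N4, C3, C6. C3-C6 is the new bond, and it joins the methyl-bearing carbon to the methylene end. No bond breaks completely as drawn. C1-C6 drops to a single bond, and C5-C1 rises to a double bond. C3-N4 is a triple bond in the reactant and a double bond in the product. The formal charges on N4 and C5 are gone on the product side.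

Both levels are run on one set of geometries, from B3LYP-D3(BJ)/def2-SVP; each reaction energy is taken between the reactant and the product, each at its lowest located minimum; all energies are electronic energies in the gas phase. This step's reaction energy is -46.7 kcal/mol at M06-2X/def2-TZVP and -50.7 kcal/mol at ωB97M-V/def2-TZVP: the reaction energy shifts by -4.0 kcal/mol. Over 99 counted steps of this class, the same change of level shifts the reaction energy by -3.9 kcal/mol in the median, by -4.2 kcal/mol to -3.2 kcal/mol in eight of ten; among those counted, this step lies inside that span. With a further step of this class in hand, the class's rule gives that step's reaction energy at ωB97M-V/def2-TZVP as the one at M06-2X/def2-TZVP less 3.9 kcal/mol, give or take 0.7 kcal/mol, that span's farthest reach from its median; it is the shift's spread that the margin measures: how near either level comes to the true value is another matter. For this step the rule yields -46.7 kcal/mol less 3.9 kcal/mol, that is -50.6 kcal/mol; the value computed at ωB97M-V/def2-TZVP is -50.7 kcal/mol, 0.1 kcal/mol away, inside the margin.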